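What happens in this ring, atom by atom, when two of its hydrogens come off as dihydrogen?

Let us start from the reaction as drawn: `C[Si](C)(C)O[C:9]1=[C:8](C)[CH2:10][CH:11]=[CH:3][CH2:7]1>>C[Si](C)(C)O[c:9]1[c:8](C)[cH:10][cH:11][cH:3][cH:7]1.[H][H]`.

As drawn, from left to right, this step is a loss of dihydrogen from a cyclohexa-1,4-diene to an arene.

The reactant is a six-membered ring, and its reacting carbons are C7 and C10, the two ring methylene carbons, each with two hydrogens as drawn. C7 is bonded to C3 and to C9, and C9 bears the trimethylsilyloxy group. C10 is bonded to C11 and to C8, and C8 bears the methyl group. The two ring double bonds of the reactant stand at C9-C8 and C11-C3, and each methylene carbon lies between them. H7 leaves C7 and H10 leaves C10: H7-C7 and C10-H10 break, and H7-H10 forms. One product is a benzene ring with the trimethylsilyloxy group on C9 and the methyl group on the neighbouring C8; the other is dihydrogen. The ring bonds C7-C9, C7-C3, C8-C10 and C10-C11, single as drawn in the reactant, gain double-bond character.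

Every barrier here is an electronic energy at B3LYP-D3(BJ)/def2-SVP; no structure was relaxed in a solvent model: each such model acts on the gas-phase geometries as they are; as its zero a barrier has the reactant at its lowest located minimum.

In the gas phase this step's barrier is 47.5 kcal/mol; in a conductor-like polarizable continuum model of acetonitrile it is 47.3 kcal/mol: a change of -0.2 kcal/mol.

Across the 117 steps counted in this class, eight of ten shifts lie from -0.5 kcal/mol to -0.1 kcal/mol, around a median of -0.3 kcal/mol; this step, itself counted, lies within that span.

Where a further step of this class comes in, the barrier in the conductor-like model of acetonitrile is estimated as the one in the gas phase less 0.3 kcal/mol; the margin that goes with the estimate is 0.2 kcal/mol (so far does the span reach from its median); the margin takes up the spread of the shift: how near a continuum model comes to a real solvent is another matter; the margin of this class is larger than half of its median shift (0.2 kcal/mol against 0.3 kcal/mol): in eight of ten counted steps the barrier shifts the same way, by -0.5 kcal/mol at one end and -0.1 kcal/mol at the other.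

This step's barrier by the rule is 47.5 kcal/mol less 0.3 kcal/mol, which is 47.2 kcal/mol; the calculation in the conductor-like model of acetonitrile gives 47.3 kcal/mol; the two lie 0.1 kcal/mol apart, inside the margin; the barrier in the gas phase, left as it is, lies 0.2 kcal/mol from the value computed in the conductor-like model of acetonitrile.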